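`[Ni:2](<-[P:6](C(C)C)(C(C)C)C(C)C)([CH2:1][CH2:4]c1c(S(=O)(=O)N2CCCCC2)cc(cc1)NC(=O)CC)[Cl:5]`

I begin with what stays the same. The aryl ring keeps its sulfonyl group, and that sulfur keeps its piperidine ring through nitrogen. The same aryl ring keeps its propanamide, tied through the amide nitrogen. P6 and Cl5 stay on Ni2, and C1 stays on C4. Now I set the step down in front of me: `[Ni:2](<-[P:6](C(C)C)(C(C)C)C(C)C)([CH2:1][CH2:4]c1c(S(=O)(=O)N2CCCCC2)cc(cc1)NC(=O)CC)[Cl:5]>>[NiH:2]<-1(<-[CH2:1]=[CH:4]1c1ccc(cc1S(=O)(=O)N1CCCCC1)NC(CC)=O)(<-[P:6](C(C)C)(C(C)C)C(C)C)[Cl:5]`

The step is the loss of a beta hydrogen from a nickel alkyl to the metal. I turn to what sits on the metal. The ligands on Ni2 at the start include triisopropylphosphine and chloride. Behind the energies and coordinates stands the neural network potential OrbMol v2.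

Which atoms move? In the drawing Ni2-H4 forms, and C4-H4 breaks; C4 joins Ni2 as part of the bound alkene. What holds H4 before it leaves C4? At the start H4 and C4 are held by Ni2 in an agostic contact that is not drawn. What lies opposite what on Ni2? On Ni2, C1 lies opposite P6 at the start and the former H4 opposite Cl5 at the end; forms with the ligands rearranged were not examined. Which spin state do I assign? The complex was taken as a singlet throughout.

Now I walk the shape, starting at the hydrogen. C4-H4 is 1.24 Å in the first minimum. In the first minimum Ni2-H4 is 1.60 Å, at the saddle point 1.44 Å, in the second minimum 1.43 Å. And C4-H4 further along? No length is given for C4-H4 in the transition state, where the method is less sure. How do the carbons sit on the metal? Ni2-C4 is 2.10 Å in the first minimum. Ni2-C1 is 1.88 Å in the first minimum and 2.01 Å at the saddle. What happens to C1-C4 as the alkene takes form? C1-C4 moves from 1.47 Å in the first minimum to 1.40 Å in the transition structure and to 1.36 Å in the second minimum. And the ligands that stay? Ni2-P6 is 2.26 Å in the first minimum, 2.20 Å in the transition structure and 2.15 Å in the second minimum. In the first minimum Ni2-Cl5 is 2.17 Å, at the saddle point 2.22 Å, in the second minimum 2.24 Å. How does the angle at Ni2 answer? In the first minimum the angle P6-Ni2-H4 is 87°, at the saddle point 79°, in the second minimum 70°.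

I turn to the climb. OrbMol v2 aims to copy ωB97M-V/def2-TZVPD; a small network trained at that level on similar steps corrected its electronic energies. I take the energies in order. Gas-phase electronic energy is meant, measured from the starting form, save where noted. The path crosses a saddle point 2.7 kcal/mol above the start in electronic energy, and I also write down a free energy barrier of 2.6 kcal/mol at 298 K and one atmosphere (Grimme's treatment of low modes). One starting conformer underlies the barrier. I now set the end against the start. The second minimum sits 1.3 kcal/mol above the first in electronic energy. The free energy of the step at 298 K comes to 1.5 kcal/mol. The correction enters the electronic energy only, and the thermal terms are the potential's own. I check the hydrogen next. Zero-point energy is not part of the electronic energies, while a hydrogen moves in this step. With zero-point energy the reverse barrier lies under one kcal/mol. I end with a check of scale. In one direction, forward or back, the barrier lies near the method's error. The other steps of the cycle were not calculated.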